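What could the forecaster see, and what could it not? It had the structures, the bonds that change, the level and the medium, and it had no number from the calculation. Read the step with me: `FC(F)[C:6](/[CH:8]=[CH:5]/COC[CH:4]=[CH2:2])=[CH2:9]>>FC(F)[C:6]1=[CH:8][C@@H:5]2COC[C@@H:4]2[CH2:2][CH2:9]1`. The step drawn here, read from left to right, is an intramolecular Diels-Alder reaction.

Start with the atoms. C9, C6, C8 and C5 make a chain of four carbons, drawn with double bonds at C6-C9 and C5-C8, and C6 carries a difluoromethyl group. C4 and C2 are the two carbons of a terminal vinyl group. Two methylene groups and one oxygen link C5 to C4, so three atoms separate them. Which bonds must form? C5-C4 forms and closes a five-membered ring holding the oxygen, and C9-C2 forms and closes a six-membered ring. In the drawn product C8-C6 rises to a double bond. C5-C8 drops to a single bond, and so do C6-C9 and C4-C2.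

How high would the forecaster put the barrier? It reasoned that neither partner was strongly activated. The forecaster judged the alkene plain and the difluoromethyl group weakly withdrawing and remote from the forming bonds. It expected a barrier typical of thermal cycloadditions between unactivated partners, and it expected the tether to lower that somewhat.

And the two new bonds? The forecaster reasoned that the short ether link would hold C5 and C4 in proximity. It expected C5-C4 to be the shorter forming bond, since that bond would join the more substituted end of the vinyl group to the carbon bearing the tether. C9-C2 should lag slightly, since it would join two unsubstituted ends. The forecaster concluded that the transition state would be central, neither early nor late.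

Turn now to the calculation, and note that what follows is electronic energy at ωB97M-V/def2-TZVP on geometries from B3LYP-D3(BJ)/def2-SVP in the gas phase, with each barrier counted from the minimum at the reactant end of the path, wherever nothing else is named. The path runs in one stage, and the saddle point carries a single imaginary frequency of 462i cm-1.

How high is the climb? Level after level on the same structures (the saddle point and the minima on both sides, from B3LYP-D3(BJ)/def2-SVP), the barrier in electronic energy above the minimum at the reactant end of the path in the gas phase reads 16.2 kcal/mol at B3LYP-D3(BJ)/def2-SVP, 19.5 kcal/mol at M06-2X/6-311+G(d,p), 21.1 kcal/mol at ωB97X-D/6-311+G(d,p), 20.1 kcal/mol at ωB97X-D/def2-SVP and 21.1 kcal/mol at ωB97M-V/def2-TZVP. The blind forecast of 26.0 kcal/mol for the barrier in electronic energy above the minimum at the reactant end of the path at ωB97M-V/def2-TZVP//B3LYP-D3(BJ)/def2-SVP in the gas phase lies 4.9 kcal/mol over the calculated value. Between the two ends of the path the calculation has a reaction energy of -46.0 kcal/mol in electronic energy between the minima at the two ends of the path at ωB97M-V/def2-TZVP//B3LYP-D3(BJ)/def2-SVP in the gas phase.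

What about the lengths? Take the bond that closes the five-membered ring. The optimised structures have C5-C4 measuring 1.55 Å at the product end of the path and C5-C4 measuring 2.33 Å at the transition state. The forecast of 2.20 Å for C5-C4 is 0.13 Å shorter than the calculated value and counts as a hit. Now take the bond that closes the six-membered ring, where the structures have C9-C2 measuring 1.53 Å at the product end of the path and C9-C2 measuring 2.20 Å at the transition state. The forecast of 2.35 Å for C9-C2 is 0.15 Å longer than the calculated value and counts as a hit. Set the two side by side: C9-C2 at the transition state, 2.20 Å, is shorter than C5-C4, 2.33 Å. The forecast that C5-C4 would be the shorter forming bond, with C9-C2 lagging, does not hold. The motion at the saddle point splits as well: C5-C4 makes up 38% of the stretching of the two forming bonds in the imaginary mode, and C9-C2 makes up 62% of the stretching of the two forming bonds in the imaginary mode.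

How far have the bonds come by then? For this question, by bond order is meant the Wiberg bond order in the IAO basis, by charge the IAO charge, at B3LYP-D3(BJ)/def2-SVP. The bond order of C9-C2 at the transition state, 0.39, is larger than that of C5-C4, 0.28. Around the growing ring, the saddle point has a C8-C6 bond order of 1.33 at the transition state and a C5-C8 bond order of 1.53. Next come a C6-C9 bond order of 1.47 and a C4-C2 bond order of 1.54. For the new bonds, C5-C4 stands at 29% of its change in bond order, and C9-C2 stands at 38% of its change in bond order. On average the two forming bonds stand at 33% of their change in bond order. The blind forecast that the transition state would be central does not hold: this is an early transition state.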